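Cyclopropyl member: `C1CC1[C:9]([CH:6]=[CH2:2])=[CH2:8].C[N:1]=[O:3]>>C[N:1]1[CH2:8][C:9](C2CC2)=[CH:6][CH2:2][O:3]1`

Methoxy member: `CO[C:9]([CH:6]=[CH2:2])=[CH2:8].C[N:1]=[O:3]>>CO[C:9]1=[CH:6][CH2:2][O:3][N:1](C)[CH2:8]1`

Read from left to right, both reactions drawn here are of one class: each is a hetero-Diels-Alder reaction of a diene with a heterodienophile.

One change separates the two drawings: the group on C9. In the cyclopropyl member, C9 carries a three-membered carbon ring, attached through one of its ring carbons; in the methoxy member, C9 carries an oxygen with a methyl on it. The rest is shared. Each diene is a four-carbon chain with its double bonds at C8-C9 and C6-C2, and C8 and C2 are its two methylene ends. The partner in both is nitrosomethane, where N1 carries a methyl and is double-bonded to O3.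

C8-N1 forms at one end of the diene, and C2-O3 forms at the other. As drawn, no bond breaks outright: C8-C9 drops to a single bond, C6-C2 drops to a single bond, N1-O3 drops to a single bond, and C9-C6 rises to a double bond.

C9 is an inner carbon of the diene. It takes no new bond to the partner, but it sits right next to C8, which does. Each product is a six-membered ring of N1, C8, C9, C6, C2 and O3, with the methyl on N1 and the changed group still on C9.

Each structure is the one optimised at B3LYP-D3(BJ)/def2-SVP, whatever the level of its energy; for either member a barrier is the height above the separated molecules; no lower barrier is named where the two lie within 1.0 kcal/mol; electronic energy and the gas phase apply to every barrier here.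

At B3LYP-D3(BJ)/def2-SVP one finds a barrier of 2.8 kcal/mol for the cyclopropyl member and of 5.0 kcal/mol for the methoxy member; the gap is 2.2 kcal/mol, and the lower barrier is the cyclopropyl member's.

For the cyclopropyl member the barrier at B3LYP-D3(BJ)/def2-TZVP is 6.7 kcal/mol, for the methoxy member it is 8.8 kcal/mol; between the two lies a gap of 2.1 kcal/mol, the cyclopropyl member being the lower.

Between B3LYP-D3(BJ)/def2-SVP and B3LYP-D3(BJ)/def2-TZVP the two barriers move by +3.9 kcal/mol (the cyclopropyl member) and +3.8 kcal/mol (the methoxy member); with its sign, as the methoxy member's barrier less the cyclopropyl member's, the gap reads +2.2 kcal/mol and then +2.1 kcal/mol: a move of 0.1 kcal/mol.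

Among 509 counted pairs that 516 reactions of the class form, barriers move by 3.8 kcal/mol in the median, gaps by 0.3 kcal/mol, each taken without its sign; in eight of ten pairs the gap moves by 0.9 kcal/mol at most; 357 of the pairs have a gap that is called at B3LYP-D3(BJ)/def2-SVP: at B3LYP-D3(BJ)/def2-TZVP the order is kept in 334 of these, turned round in 1 and too close to call in 22; the count takes in this pair too.

For a further pair of this class, the estimate of the gap at B3LYP-D3(BJ)/def2-TZVP is the gap at B3LYP-D3(BJ)/def2-SVP, to within 0.9 kcal/mol in eight cases of ten; against a gap's 0.3 kcal/mol, a barrier's own median move is 3.8 kcal/mol: twice as much or more; the 0.9 kcal/mol comes from the spread of the gaps' moves and says nothing of the error of either level.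

The gap of this pair moves by 0.1 kcal/mol, which lies within the 0.9 kcal/mol that covers eight cases of ten; the cyclopropyl member has the lower barrier at B3LYP-D3(BJ)/def2-SVP and at B3LYP-D3(BJ)/def2-TZVP alike: the order holds.

How often such an estimate holds was counted on some computed cases of the class; for further cases it may hold less often.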